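`N#C[C:9]1(C#N)[CH2:8][N:2]1c1ccc(C=O)cc1`

The bonds to settle are C9-C8 and N2-C8, and the reaction as drawn is `N#C[C:9]1(C#N)[CH2:8][N:2]1c1ccc(C=O)cc1>>N#C[C-:9](C#N)[N+:2](c1ccc(C=O)cc1)=[CH2:8]`. C9-C8 breaks. N2-C8 rises to a double bond. Those two are my whole list, and nothing has to be made from a fresh partner.

As drawn, from left to right, this step is a ring opening of an aziridine to an azomethine ylide.

I read the reactant, `N#C[C:9]1(C#N)[CH2:8][N:2]1c1ccc(C=O)cc1`, atom by atom. Its ring has three atoms. They are N2, C8 and C9. C8 is a methylene carbon with two hydrogens. C9 carries two cyano groups. N2 carries a benzene ring, and that benzene ring has a formyl group para to the nitrogen. Inside the ring, N2 is bonded to C8 and to C9, and C8 is bonded to C9.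

Now the other side, `[CH2:8]=[N+:2](c1ccc(C=O)cc1)[C-:9](C#N)C#N`. The ring is gone. Cut C9-C8 and the three atoms make an open chain, so N2 stands in the middle, with C8 on one side and C9 on the other. N2 is drawn with a plus sign. C9 is drawn with a minus sign and keeps both cyano groups. C8 is now a methylene end, attached to N2 alone. The benzene ring and its formyl group look the same on both sides. That is all the drawing tells me, and I take it as my starting point.

What is open? How high is the climb? Where on the path does the transition state lie? In how many stages do the bonds change? I settle my terms now. What follows is electronic energy at B3LYP-D3(BJ)/def2-SVP in the gas phase wherever nothing else is named, with each barrier counted from the minimum at the reactant end of the path. Also, charges are IAO charges and bond orders are Wiberg bond orders in the IAO basis. One more question joins the list: how long is C9-C8 at a given point, and what bond order does it hold?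

I start in the ring, with my eye on C9-C8, the bond that joins the carbon with the cyano groups to the methylene carbon. 2% into the stretch of the path in which the bonds change, the electronic energy at B3LYP-D3(BJ)/def2-SVP in the gas phase stands at 8.7 kcal/mol above the minimum at the reactant end of the path; C9-C8 is 1.60 Å long (bond order 0.86).

Where on the path is C9-C8 halfway between its two states? C9-C8 is half changed at 57% of the stretch of the path in which the bonds change.

Next I look for the top of the climb. The transition state comes at 64% of that stretch. How does that place it between the two ends? Judged by how far the bond changes have come, the transition state is central.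

How high is that saddle point? The climb comes out as a 24.8 kcal/mol barrier in electronic energy above the minimum at the reactant end of the path at B3LYP-D3(BJ)/def2-SVP in the gas phase. Beside it stands a 33.1 kcal/mol barrier in electronic energy above the minimum at the reactant end of the path at ωB97M-V/def2-TZVP//B3LYP-D3(BJ)/def2-SVP in the gas phase.

And the stages? Along the path the bonds change in one stage.

I take that and walk on. Then I return to C9-C8, on the other side of the saddle point, and read the same bond again. 76% into the stretch of the path in which the bonds change, the electronic energy at B3LYP-D3(BJ)/def2-SVP in the gas phase stands at 24.1 kcal/mol above the minimum at the reactant end of the path; C9-C8 is 2.09 Å long (bond order 0.41). The point at 76% of that stretch is not the path's end: its energy stands 23.6 kcal/mol above the minimum at the product end of the path. The calculation gives a reaction energy of 0.5 kcal/mol in electronic energy between the minima at the two ends of the path at B3LYP-D3(BJ)/def2-SVP in the gas phase. This step's reaction energy is better taken from ωB97M-V/def2-TZVP, which on the same geometries gives +8.2 kcal/mol.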